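`C[C:4](N[C:5](N)=[O:3])=[C:8](C)C`

The bonds to be made and broken between C4, C5, C8 and O3 are read off the reaction `C[C:4](N[C:5](N)=[O:3])=[C:8](C)C>>C[C:4]12N[C:5]1(N)[O:3][C:8]2(C)C`. The steps of one class all share one pattern of changing bonds between the same elements; in this step a carbon-carbon bond forms, a carbon-oxygen bond forms, a carbon-carbon double bond becomes a single bond and a carbon-oxygen double bond becomes a single bond; the members are steps that start from one molecule, taken from a public data set and computed anew. Membership goes by the changing bonds and by which of them share an atom, not by what else the molecule bears; the largest member has 9 non-hydrogen atoms. The reactant is a urea: C5 carries the double bond to O3, an amino group and a nitrogen that links it to C4. C4 is one end of a carbon-carbon double bond and bears a methyl group beside the linking nitrogen; C8, the other end, bears two methyl groups. No atom carries a formal charge. The new bond C5-C4 joins the urea carbon to the alkene carbon that holds the linking nitrogen, and the new bond C8-O3 joins the urea oxygen to the alkene carbon with the two methyl groups. In the same step C4-C8 drops to a single bond and C5-O3 drops to a single bond. The product is a bicycle: a four-membered ring of C4, C5, O3 and C8 shares the C5-C4 bond with a three-membered ring closed by the linking nitrogen. C4 and C5 are now saturated ring-fusion carbons, C5 bearing the amino group and O3, C4 the methyl group; C8 bears its two methyl groups and O3, an ether oxygen between C5 and C8. B3LYP-D3(BJ)/def2-SVP, gas phase, for energies, geometries and harmonic frequencies alike; in this class one molecule passes through the saddle point, and both barriers count from the minimum at the reactant end of the path. The zero-point energy is the vibrational energy left at absolute zero; the saddle point's share less the starting point's is added to the electronic barrier. A correction of -1.6 kcal/mol leads from this step's barrier of 84.8 kcal/mol in electronic energy to 83.2 kcal/mol with zero-point energy. 107 steps counted for the class: a median correction of -1.6 kcal/mol, four in five between -2.5 kcal/mol and -1.0 kcal/mol; this step's correction lies inside that range. With only the electronic barrier of a further step in hand: take off 1.6 kcal/mol, keep 0.9 kcal/mol as margin; at least four of five counted steps lay inside. 84.8 kcal/mol less 1.6 kcal/mol leaves 83.2 kcal/mol; computed: 83.2 kcal/mol; the gap, 0.0 kcal/mol, lies inside the margin.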